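`O=C[C@@H:5]1[CH:9]=[CH:3][O:4]1>>O=C/[CH:5]=[CH:9]/[CH:3]=[O:4]`

`C[Si](C)(C)[C@H:5]1[CH:9]=[CH:3][O:4]1>>C[Si](C)(C)/[CH:5]=[CH:9]/[CH:3]=[O:4]`

The two reactions shown share their class: either one, taken from left to right as drawn, is a four-electron ring opening of a 2H-oxete.

The formyl member and the trimethylsilyl member share one framework: a ring of four atoms, three carbons and one oxygen, on the left-hand side, and an open chain on the right-hand side. The chain runs C5, C9, C3, O4, and on the left-hand side the bond between O4 and C5 closes the ring. The O4-C5 bond breaks. C9-C5 rises to a double bond, O4-C3 rises to a double bond, and C3-C9 drops to a single bond. One group is changed between the two members: a formyl group in the formyl member, bonded through its carbonyl carbon, and a trimethylsilyl group in the trimethylsilyl member, bonded through silicon. On both sides of each reaction this group sits on C5, directly on an atom whose bonds change: on the left-hand side on the ring carbon bonded to O4, on the right-hand side on the chain end of the C9-C5 double bond.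

The structures of reactants and products were optimised once, in the gas phase, and both media use them; one definition serves both members: right-hand side less left-hand side, taken between the reactant and the product, each at its lowest located minimum; only the medium changes; the reaction energies stay electronic and at B3LYP-D3(BJ)/def2-SVP; reaction energies are ranked with their signs, the more negative being the lower, and not ranked at 1.0 kcal/mol or less apart.

For the reaction energy in the gas phase the calculation returns -31.4 kcal/mol for the formyl member and -30.5 kcal/mol for the trimethylsilyl member: too close to call, the difference being 0.9 kcal/mol.

The formyl member has a reaction energy of -32.4 kcal/mol in a conductor-like polarizable continuum model of toluene, the trimethylsilyl member one of -31.2 kcal/mol: a difference of 1.2 kcal/mol, and the formyl member lies lower.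

The trimethylsilyl member's reaction energy less the formyl member's equals the energy of an exchange on paper, in which the trimethylsilyl member's reaction runs forwards and the formyl member's backwards.

Between the gas phase and the conductor-like model of toluene the shifts in reaction energy are -1.0 kcal/mol for the formyl member, -0.7 kcal/mol for the trimethylsilyl member; the difference between the two changes by 0.3 kcal/mol, from +0.9 kcal/mol to +1.2 kcal/mol.

For this class the count runs over 368 pairs, which draw on 264 reactions: signs aside, the median is 0.5 kcal/mol for a reaction energy's shift and 0.3 kcal/mol for a difference's change, and 0.6 kcal/mol bounds the change in eight pairs out of ten; a lower member is named in the gas phase in 303 pairs; in the conductor-like model of toluene that member stays lower in 295, gives way in none, and the call is too close in 8; the pairs counted for the class include this pair.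

In the case of one more pair from this class, the difference in the conductor-like model of toluene can be put equal to the one in the gas phase, a rule that is off by 0.6 kcal/mol or less eight times out of ten; the lower member stays the lower in 295 of 303 pairs that can be ranked; a difference changes by 0.3 kcal/mol in the median, a reaction energy on its own shifts by 0.5 kcal/mol: more, though not twice as much; whether the continuum model is right in itself, these counts do not say.

In this pair the difference changes by 0.3 kcal/mol, within the rule's 0.6 kcal/mol; in the gas phase no lower member can be named, while in the conductor-like model of toluene the formyl member lies lower.

How often such an estimate holds was counted on some computed cases of the class; for further cases it may hold less often.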